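`Br[C:6](/[CH:5]=[CH:4]\[CH:8]=[CH2:7])=[CH2:9]>>Br[C:6]1=[CH:5][CH:4]=[CH:8][CH2:7][CH2:9]1`

`c1ccc(O[C:6](/[CH:5]=[CH:4]\[CH:8]=[CH2:7])=[CH2:9])cc1>>c1ccc(O[C:6]2=[CH:5][CH:4]=[CH:8][CH2:7][CH2:9]2)cc1`

As drawn, from left to right, either reaction is a 6 pi electrocyclic ring closure.

The single change between the two structures is the group on C6: a bromine atom in the bromo member, and a phenoxy group, attached through its oxygen atom, in the phenoxy member. Each reactant is an open-chain triene, a chain of six carbon atoms running C9, C6, C5, C4, C8, C7, with double bonds drawn at C6-C9, C4-C5 and C7-C8. C7 and C9 are the two methylene ends of the chain. In both reactions the ring closes between these ends: the new bond C7-C9 forms, and no bond breaks. C6-C9, C4-C5 and C7-C8 each drop to a single bond, while C5-C6 and C4-C8 each rise to a double bond. The changed group stands next to a ring-closing atom: C6 is bonded to C9, which gains the new bond, and C6 itself acquires no new neighbour. The benzene ring of the phenoxy group has no part in these bond changes. Each product is a cyclohexadiene, a six-membered carbon ring bearing the group. In that ring, C6 is a doubly bonded carbon and C7 and C9 are methylene carbons.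

For either member a barrier is the height above the reactant at its lowest located minimum; a gap is called only where it is larger than 1.0 kcal/mol; each structure is the one optimised at B3LYP-D3(BJ)/def2-SVP, whatever the level of its energy; the kind of energy and the medium stay the same throughout: electronic energy, in the gas phase.

The bromo member comes to a barrier of 27.6 kcal/mol at M06-2X/def2-TZVP, the phenoxy member to one of 29.5 kcal/mol; between the two lies a gap of 1.9 kcal/mol, the bromo member being the lower.

At ωB97M-V/def2-TZVP, the bromo member has a barrier of 27.8 kcal/mol and the phenoxy member one of 29.3 kcal/mol: the two lie 1.5 kcal/mol apart, and the bromo member has the lower barrier.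

Set against M06-2X/def2-TZVP, ωB97M-V/def2-TZVP moves the bromo member's barrier by +0.2 kcal/mol and the phenoxy member's by -0.2 kcal/mol; the gap, the phenoxy member's barrier less the bromo member's, goes from +1.9 kcal/mol to +1.5 kcal/mol: a move of 0.4 kcal/mol.

With 108 pairs of 88 reactions of this class counted, by size, the median move is 0.2 kcal/mol for a barrier and 0.3 kcal/mol for a gap, and eight gaps of ten move by 0.4 kcal/mol or less; where the gap is called at M06-2X/def2-TZVP, in 64 pairs, the order holds at ωB97M-V/def2-TZVP in 50, turns in none and is too close to call in 14; this pair is among those counted.

Where a further pair of the class comes in, the gap at ωB97M-V/def2-TZVP is usually found within 0.4 kcal/mol of the gap at M06-2X/def2-TZVP; against a gap's 0.3 kcal/mol, a barrier's own median move is 0.2 kcal/mol: no more; these numbers leave aside how near either level comes to the truth.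

This pair's gap moves by 0.4 kcal/mol, within the 0.4 kcal/mol that eight of ten keep; the order of the two holds, with the bromo member the lower at M06-2X/def2-TZVP as at ωB97M-V/def2-TZVP.

How often such an estimate holds was counted on some computed cases of the class; for further cases it may hold less often.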